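Faced with `O[C@H]1[C@H](O)[C@@H]([OH:4])C=C[C@@H]1O.CC(C)[C:1](=O)[n+:5]1ccc(N2CCCC2)cc1.CC(C)C(=O)[O-:8]>>CC(C)[C:1](=O)[O:4][C@H]1C=C[C@H](O)[C@@H](O)[C@@H]1O.CC(C)C(=O)[OH:8].c1c[n:5]ccc1N1CCCC1`, the forecaster thought that O4 should attack C1 of the acyl pyridinium, with the isobutyrate taking H4 as a base. The forecaster had the structures, the bonds that change, the method and what was asked, but no number. The change drawn is an acyl transfer from an acyl pyridinium ion to an alcohol, with a carboxylate taking the proton.

What can be read off the drawing? The six-membered ring of the substrate carries four hydroxyl groups, and O4 is one of the two oxygens on a ring carbon beside the double bond. C1 bears the carbonyl oxygen, the isopropyl group and N5 of the pyridinium ring. N5 carries the formal positive charge and O8 of the isobutyrate the negative one. Which bonds must change? O4-C1 and H4-O8 form, and C1-N5 and O4-H4 break.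

What would fix the height of the barrier? The forecaster pictured the reactants in the gas phase as a tight ion pair. The forecaster reasoned that charge attraction should stabilise that pair strongly. It argued that charge should separate little further at the saddle point. The developing alkoxide would remain next to the cationic acyl unit. The forecaster judged the acyl pyridinium a very strong electrophile, although the pyrrolidine donor should reduce its electrophilicity somewhat. The isobutyrate was expected to be a strong base in the gas phase. The forecaster concluded that these two features should hold the barrier down.

And what would fix the lengths? The forecaster reasoned that O4 would need enough alkoxide character to bond to C1, so the proton should have moved toward O8. It also reasoned that an alcohol would be less acidic than a carboxylic acid in the gas phase, so the proton should remain shared until the new bond to carbon took up the charge. It expected H4-O8 to sit near a normal hydroxyl bond. The forecaster expected O4-C1 to be partly made, in an addition-like transition state.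

Now the calculation. The source of both geometries and energies is OrbMol v2, a neural network potential. The potential approximates ωB97M-V with def2-TZVPD. Each electronic energy holds a correction from a small network trained on like steps at the potential's target DFT level. Gas-phase electronic energy is meant, counted from the reactant-side minimum; at the reactant end the molecules lie together as a single complex.

How do the two sides compare in energy? The calculation yields an energy change of -24.8 kcal/mol, between the path's two minima, with the products together as one complex. And what is the barrier? This step carries a barrier of 4.4 kcal/mol. The blind forecast of 11.0 kcal/mol for the barrier ended up 6.6 kcal/mol too high. The start is one located arrangement of the partners, in one conformer, which need not be the lowest.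

What do the four bonds look like at the transition state? GFN2-xTB supplied the Wiberg bond orders. What is left of the bond to the ring nitrogen? The structures show C1-N5 at 1.48 Å at the path's reactant end and C1-N5 at 1.54 Å at the transition state. The saddle point has C1-N5 with a bond order of 0.81. What of the hydroxyl bond that breaks? Here the structures show O4-H4 of length 1.01 Å at the reactant end and O4-H4 at 1.16 Å in the transition structure. Its saddle-point value is O4-H4 with a bond order of 0.46.

How far has the new carbon-oxygen bond come? The product has O4-C1 of length 1.34 Å at the product end, and the saddle point has O4-C1 with a bond order of 0.40 in the transition state. The optimised saddle point places O4-C1 at 1.85 Å in the transition structure. The forecast of 1.75 Å for O4-C1 came out 0.10 Å too short.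

Last, the proton's new bond. The product shows H4-O8 of length 1.01 Å at the product end of the path, and the saddle point shows H4-O8 with a bond order of 0.37 at the saddle. The computed geometry has H4-O8 measuring 1.26 Å at the saddle point. The forecast of 1.12 Å for H4-O8 came out 0.14 Å too short. Zero-point energy is not part of the electronic energies, and a hydrogen moves in this step. Not drawn is a hydrogen bond at the end, from the former H4 to N5. A hydrogen bond that is not drawn joins a hydroxyl hydrogen that stays on its atom to O8 at all three points. The path ends with the pyridine off the carbon, and a shallow adduct in between cannot be ruled out at the reference level.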